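Student: What does swapping a trifluoromethoxy group for a methoxymethyl group do to the cycloaddition of allyl azide with a terminal alkyne?

Tutor: Start with the drawings. The trifluoromethoxy member is `C=CC[N:4]=[N+:8]=[N-:2].FC(F)(F)OC[C:5]#[CH:1]>>C=CC[n:4]1[n:8][n:2][cH:1][c:5]1COC(F)(F)F`, and the methoxymethyl member is `C=CC[N:4]=[N+:8]=[N-:2].COCC[C:5]#[CH:1]>>C=CC[n:4]1[n:8][n:2][cH:1][c:5]1CCOC`. The azide `C=CC[N:4]=[N+:8]=[N-:2]` is the same in both. Its N4 carries the allyl group, N8 is the central nitrogen, and N2 is the terminal one. On the alkyne, C1 is the terminal carbon and bears a hydrogen, while C5 is the internal carbon and bears a methylene in both members. Two bonds form, N4-C5 and N2-C1. The product has a five-membered ring built from the three azide nitrogens and the two alkyne carbons.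

The change sits on that methylene, one atom beyond the reacting carbon: a trifluoromethoxy group in `C#CCOC(F)(F)F` and a methoxymethyl group in `C#CCCOC`.

From these structures one would expect the trifluoromethoxy group to pull strongly on electrons through its one saturated carbon and reach the alkyne. That pull should lower the alkyne orbitals and make the triple bond a better acceptor toward the azide. The forecaster expected almost nothing from the methoxy group, two saturated carbons away. The forecaster concluded that the trifluoromethoxy member would have the lower barrier and named a figure for the gap.

Unless something else is named, an energy here is an electronic energy at ωB97M-V/def2-TZVP on geometries from B3LYP-D3(BJ)/def2-SVP in the gas phase and a barrier is counted from the separated molecules. The blind forecast that the trifluoromethoxy member would have the lower barrier holds: the barrier in electronic energy above the separated molecules at ωB97M-V/def2-TZVP//B3LYP-D3(BJ)/def2-SVP in the gas phase for the methoxymethyl member, 19.8 kcal/mol, is higher than that for the trifluoromethoxy member, 16.0 kcal/mol. Concerning the size of the gap, the blind forecast of 1.3 kcal/mol for the gap by which the trifluoromethoxy member would lie below the other, both barriers taken in electronic energy above the separated molecules at ωB97M-V/def2-TZVP//B3LYP-D3(BJ)/def2-SVP in the gas phase, came out 2.5 kcal/mol too small. Setting the two members side by side, the calculation finds that the barrier in electronic energy above the separated molecules at ωB97M-V/def2-TZVP//B3LYP-D3(BJ)/def2-SVP in the gas phase of the methoxymethyl member lies 3.8 kcal/mol above that of the trifluoromethoxy member.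

Now look at the two transition states. The bond orders are of Wiberg's kind, in the IAO basis, at B3LYP-D3(BJ)/def2-SVP. The varied group stands one atom beyond C5. The bond to ask about next is N4-C5, and then N2-C1. The two members are about the same in the mean share of their change in bond order that the two forming bonds have made, the share of its change in bond order that N4-C5 has made, the share of its change in bond order that N2-C1 has made and the synchronicity, all at the transition state.

Inside each member, the two forming bonds can also be set against each other. N2-C1 and N4-C5 are about equally far along at the transition state of the trifluoromethoxy member, and at the transition state of the methoxymethyl member, N2-C1 and N4-C5 are about equally far along. On the position along the path, the transition state is early in both members.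

As for where the step ends, the reaction energy in electronic energy between the separate, relaxed molecules of the two sides at ωB97M-V/def2-TZVP//B3LYP-D3(BJ)/def2-SVP in the gas phase for the trifluoromethoxy member, -78.4 kcal/mol, is lower than that for the methoxymethyl member, -74.9 kcal/mol.

You can also set a second pair of barriers beside the first, where the barrier in electronic energy above the separated molecules at B3LYP-D3(BJ)/def2-SVP in the gas phase for the trifluoromethoxy member, 9.2 kcal/mol, is lower than that for the methoxymethyl member, 13.2 kcal/mol.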